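`CO[C:9]1=[N:8][C@H:7](c2ccccc2)[CH2:5]1>>CO[C:9](/[N:8]=[CH:7]/c1ccccc1)=[CH2:5]`

`CO[C:9]1=[N:8][C@H:7](C2OCCO2)[CH2:5]1>>CO[C:9](/[N:8]=[CH:7]/C1OCCO1)=[CH2:5]`

The two reactions shown share their class: either one, taken from left to right as drawn, is a four-electron ring opening of a 1-azetine.

In the phenyl member and the 1,3-dioxolan-2-yl member alike, the bonds that change lie among the same atoms: C5, C7, N8 and C9. The left-hand side of each reaction is a four-membered ring of one nitrogen atom and three carbon atoms. Around that ring the atoms run C5, C7, N8, C9 and back to C5. C9 carries a methoxy group and is double-bonded to N8, C5 is a methylene carbon, and C7 is a stereocentre with one hydrogen atom and the varied group. The right-hand side of each reaction is an open chain. C5-C7 breaks, and the four-membered ring is gone. C5-C9 rises to a double bond, N8-C7 rises to a double bond, and C9-N8 drops to a single bond. C5 stands as a terminal methylene on C9, and C7 is no longer a stereocentre. The one group changed from one member to the other is the substituent on C7: a phenyl group in the phenyl member, a 1,3-dioxolan-2-yl group in the 1,3-dioxolan-2-yl member. On both sides it sits on C7 itself, one of the atoms whose bonds change.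

For both members the reaction energy is taken between the reactant and the product, each at its lowest located minimum, right-hand side less left-hand side; the reaction energies compared are electronic ones, for the gas phase; the four numbers rest on the structures optimised at B3LYP-D3(BJ)/def2-SVP; lower means further towards the negative; at 1.0 kcal/mol or less apart, two reaction energies are too close to call. The reaction energies at B3LYP/def2-SVP are -6.7 kcal/mol (the phenyl member) and 4.0 kcal/mol (the 1,3-dioxolan-2-yl member): the phenyl member is lower in reaction energy by 10.7 kcal/mol. The phenyl member's reaction energy at B3LYP-D3(BJ)/def2-SVP amounts to -6.1 kcal/mol, the 1,3-dioxolan-2-yl member's to 4.5 kcal/mol: the phenyl member is lower in reaction energy by 10.6 kcal/mol. The difference, the 1,3-dioxolan-2-yl member's reaction energy less the phenyl member's, is what a formal exchange would cost or give: the 1,3-dioxolan-2-yl member's reaction forwards together with the phenyl member's backwards. The shifts from B3LYP/def2-SVP to B3LYP-D3(BJ)/def2-SVP are +0.6 kcal/mol (the phenyl member) and +0.5 kcal/mol (the 1,3-dioxolan-2-yl member): the difference goes from +10.7 kcal/mol to +10.6 kcal/mol, a change of 0.1 kcal/mol. For 399 pairs from 336 reactions of the class, this change of level shifts a reaction energy by 1.0 kcal/mol and the difference within a pair by 0.3 kcal/mol, median sizes; in eight pairs out of ten the difference changes by at most 0.7 kcal/mol; a lower member can be named at B3LYP/def2-SVP in 312 pairs: at B3LYP-D3(BJ)/def2-SVP the same member is lower in 297, the other in 1, and the call is too close in 14; that count includes this pair. For a pair of the class that was not counted, the difference at B3LYP-D3(BJ)/def2-SVP can be put equal to the one at B3LYP/def2-SVP, a rule that is off by 0.7 kcal/mol or less eight times out of ten; in 297 of the 312 ranked pairs the lower member stays the same; one reaction energy alone shifts by 1.0 kcal/mol in the median, at least double the 0.3 kcal/mol of a difference; what is measured is the change of level, not the error of either level. This pair: a change of 0.1 kcal/mol in the difference, within the 0.7 kcal/mol that covers eight pairs in ten; the phenyl member stays the lower member, at B3LYP/def2-SVP and at B3LYP-D3(BJ)/def2-SVP.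

How often such an estimate holds was counted on some computed cases of the class; for further cases it may hold less often.

With the geometries unchanged, a better level, ωB97M-V/def2-TZVP, gives reaction energies of +1.0 kcal/mol for the phenyl member and +9.1 kcal/mol for the 1,3-dioxolan-2-yl member.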